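`O=C1CC[N+:4](=[CH2:6])[N-:9]1.C1CC1[C:7]#[CH:8]`

Both reactions start from the same five-membered ring, `O=C1CC[N+:4](=[CH2:6])[N-:9]1`. In it, C6 is a methylene carbon doubly bonded to N4, which carries a formal positive charge, while N9, bonded to N4 and to the carbonyl carbon, carries a formal negative charge. This ring is identical in the two reactions, and its partner always brings a triple bond, C7-C8, with a hydrogen on C8. Two bonds form in each case, C6-C7 and N9-C8. C6-N4 drops to a single bond, and C7-C8 is a double bond in the drawn product. The cyclopropyl member runs as `O=C1CC[N+:4](=[CH2:6])[N-:9]1.C1CC1[C:7]#[CH:8]>>O=C1CC[N:4]2[CH2:6][C:7](C3CC3)=[CH:8][N:9]12`, and the trifluoromethyl member runs as `O=C1CC[N+:4](=[CH2:6])[N-:9]1.FC(F)(F)[C:7]#[CH:8]>>O=C1CC[N:4]2[CH2:6][C:7](C(F)(F)F)=[CH:8][N:9]12`.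

The one change is the group on C7: a cyclopropyl group in `[CH:8]#[C:7]C1CC1` and a trifluoromethyl group in `[CH:8]#[C:7]C(F)(F)F`. C7 is a reacting atom, and the new bond C6-C7 forms on it. C8, directly next to it, takes the new bond N9-C8. What does this exchange do to the barrier? Does it touch the bond on C7, the bond on C8, or both? Where does each step end?

For the energies that follow, unless the sentence names something else, read every energy as electronic energy at ωB97M-V/def2-TZVP on geometries from B3LYP-D3(BJ)/def2-SVP in the gas phase and every barrier as measured from the separated molecules. In the calculation, going from the trifluoromethyl member to the cyclopropyl member raises the barrier in electronic energy above the separated molecules at ωB97M-V/def2-TZVP//B3LYP-D3(BJ)/def2-SVP in the gas phase by 7.6 kcal/mol, from 3.7 kcal/mol to 11.3 kcal/mol.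

Now the two transition states. Here, by bond order is meant the Wiberg bond order in the IAO basis, at B3LYP-D3(BJ)/def2-SVP. The group stands on C7. The bond to ask about next is C6-C7. For this bond, C6-C7 at the transition state of the cyclopropyl member, 2.21 Å, is shorter than that bond at the transition state of the trifluoromethyl member, 2.26 Å. Then comes the bond at the neighbouring carbon: the cyclopropyl member shows N9-C8 at 2.23 Å at the transition state of the cyclopropyl member, and the trifluoromethyl member shows N9-C8 at 2.20 Å at the transition state of the trifluoromethyl member.

How evenly do the two new bonds develop? The optimised structures answer this member by member: at the transition state of the trifluoromethyl member, C6-C7 and N9-C8 are about equally far along. Across the pair, the two members are about the same in the share of its change in bond order that C6-C7 has made and the share of its change in bond order that N9-C8 has made, all at the transition state. As for the position along the path, the transition state is early in both members.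

Now the end of the step, where the products are `O=C1CCN2CC(C3CC3)=CN12` and `O=C1CCN2CC(C(F)(F)F)=CN12`. For these two products, the reaction energy in electronic energy between the separate, relaxed molecules of the two sides at ωB97M-V/def2-TZVP//B3LYP-D3(BJ)/def2-SVP in the gas phase for the trifluoromethyl member, -66.4 kcal/mol, is lower than that for the cyclopropyl member, -58.2 kcal/mol.

Returning to the barriers, the barrier in electronic energy above the separated molecules at B3LYP-D3(BJ)/def2-SVP in the gas phase for the trifluoromethyl member, -0.4 kcal/mol, is lower than that for the cyclopropyl member, 7.4 kcal/mol.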